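The question is how high the barrier is on each of the two paths by which a ring ketone loses carbon monoxide, and how the two transition states differ.

The ring has five members, as `C[C@@H:1]1[CH:4]=[C:5](c2ccc([N+](=O)[O-])cc2)[CH2:2][C:8]1=[O:7]` shows: C1, C4, C5, C2 and C8. C8 is the carbonyl carbon and carries O7. C1 stands next to C8 and bears the methyl group. C5 bears the nitrophenyl ring, and C2 is the methylene group between C5 and C8. C4 and C5 share the ring double bond.

Both paths break the same two bonds, C1-C8 and C2-C8, and C8 leaves with O7 as carbon monoxide. In the remaining chain of four carbons, C1-C4 and C5-C2 each rise to a double bond, and C4-C5 drops to a single bond, while in the departing carbon monoxide C8-O7 rises to a triple bond. The paths go by the name of the new C1-C4 double bond. The Z-alkene path is `C[C@@H:1]1[CH:4]=[C:5](c2ccc([N+](=O)[O-])cc2)[CH2:2][C:8]1=[O:7]>>C/[CH:1]=[CH:4]\[C:5](c1ccc([N+](=O)[O-])cc1)=[CH2:2].[C-:8]#[O+:7]`, and the E-alkene path is `C[C@H:1]1[CH:4]=[C:5](c2ccc([N+](=O)[O-])cc2)[CH2:2][C:8]1=[O:7]>>C/[CH:1]=[CH:4]/[C:5](c1ccc([N+](=O)[O-])cc1)=[CH2:2].[C-:8]#[O+:7]`. The ketones in these drawings are mirror images, but either enantiomer can take either path.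

The forecaster reasoned that the two paths would differ in the sense of the rotation at C1. It pictured the methyl group swinging inward toward C5 and C2 on the Z-alkene path. It pictured the same group swinging outward into open space on the E-alkene path. The forecaster expected that the methyl group in the Z-alkene product would press on the aryl group or twist the diene. It expected a flat diene in the E-alkene product. The forecaster reasoned that a fair part of this difference would already be felt at the transition state because the diene would be largely formed there. The forecaster expected that the E-alkene path would have the lower barrier, and it guessed a size for the gap as well.

Energies are given in electronic energy at ωB97M-V/def2-TZVP//B3LYP-D3(BJ)/def2-SVP in the gas phase, unless something else is named, and a barrier is counted from the reactant at its lowest located minimum. On the direction of the gap, the blind forecast that the E-alkene path would have the lower barrier holds: the barrier in electronic energy above the reactant at its lowest located minimum at ωB97M-V/def2-TZVP//B3LYP-D3(BJ)/def2-SVP in the gas phase on the E-alkene path, 54.5 kcal/mol, is lower than that on the Z-alkene path, 60.1 kcal/mol. The blind forecast of 3.0 kcal/mol for the gap by which the E-alkene path would lie below the other, both barriers taken in electronic energy above the reactant at its lowest located minimum at ωB97M-V/def2-TZVP//B3LYP-D3(BJ)/def2-SVP in the gas phase, came out 2.6 kcal/mol too small.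

The E-alkene path is favoured over the Z-alkene path, of the paths computed: the barrier in electronic energy above the reactant at its lowest located minimum at ωB97M-V/def2-TZVP//B3LYP-D3(BJ)/def2-SVP in the gas phase of the E-alkene path lies 5.6 kcal/mol below that of the Z-alkene path. For comparison, the barrier in electronic energy above the reactant at its lowest located minimum at B3LYP-D3(BJ)/def2-SVP in the gas phase on the Z-alkene path, 57.8 kcal/mol, is higher than that on the E-alkene path, 52.4 kcal/mol. At the far end of each path, with the diene and carbon monoxide apart, the reaction energy in electronic energy between the separate, relaxed molecules of the two sides at ωB97M-V/def2-TZVP//B3LYP-D3(BJ)/def2-SVP in the gas phase on the Z-alkene path, 26.7 kcal/mol, is higher than that on the E-alkene path, 24.4 kcal/mol.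

Next come the transition states themselves, and bond orders are Wiberg bond orders in the IAO basis, at B3LYP-D3(BJ)/def2-SVP. The Z-alkene saddle point shows 2.15 Å for C1-C8 and 2.16 Å for C2-C8 at the Z-alkene transition state, and C1-C8 and C2-C8 are about equally far along at the Z-alkene transition state. The calculation assigns it a synchronicity of 1.00 at the Z-alkene transition state. At this point the two breaking bonds have made 61% of their change in bond order on average at the Z-alkene transition state, and the Z-alkene transition state is late.

The E-alkene saddle point has 2.20 Å for C1-C8 and 2.05 Å for C2-C8 at the E-alkene transition state, with a synchronicity of 0.92 at the E-alkene transition state. There the two breaking bonds have made 58% of their change in bond order on average at the E-alkene transition state, and the E-alkene transition state is central.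

Now the two saddle points side by side, one bond at a time: C1-C8 at the E-alkene transition state, 2.20 Å, is longer than that bond at the Z-alkene transition state, 2.15 Å, and C2-C8 at the E-alkene transition state, 2.05 Å, is shorter than that bond at the Z-alkene transition state, 2.16 Å. Across the pair, the synchronicity at the E-alkene transition state, 0.92, is smaller than that at the Z-alkene transition state, 1.00. For the progress of the breaking bonds, the mean share of their change in bond order that the two breaking bonds have made at the Z-alkene transition state, 61%, and that at the E-alkene transition state, 58%, are about the same.

Does the C2-C8 distance at the transition state go along with the barrier here?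

In this pair the lower barrier in electronic energy above the reactant at its lowest located minimum at ωB97M-V/def2-TZVP//B3LYP-D3(BJ)/def2-SVP in the gas phase goes with the shorter C2-C8 distance at the transition state.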